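Bonds to make and break, in `CN(C)C(=O)[CH2:8][C:1](=O)[CH:5]=[N+:3]=[N-:9]>>CN(C)C(=O)[CH2:8][CH:5]=[C:1]=O.[N:3]#[N:9]`: C8-C5 forms, while C8-C1 and C5-N3 break. As drawn, from left to right, this step is a Wolff rearrangement.

The molecule on the left is one open chain with no ring in it. At one end stands the dimethylamide group, and its carbonyl carbon is joined to the methylene carbon C8. C8 carries two hydrogens, and its other bond goes to C1, a ketone carbon with its own oxygen. C1 is bonded in turn to C5, which carries one hydrogen and the diazo group. C5 is doubly bonded to N3, and N3 is doubly bonded to the end nitrogen N9. As drawn, N3 has a formal plus charge and N9 a formal minus charge, so the molecule as a whole is neutral.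

On the right stand two molecules, and neither has a ring. C8 keeps its two hydrogens and its bond to the amide carbonyl carbon. What changes at C8 is its partner in the chain: C1 on the left, C5 on the right. The dimethylamide group has no bond on the list of changes.

At the other end of the chain, the C5-N3 bond is lost. N3 and N9 leave as one neutral nitrogen molecule, and the N3-N9 link, drawn double on the left, is a triple bond there, with no formal charge on either atom.

What is new in the carbon product is the ketene unit. C1-C5 rises to a double bond, C1 now bears C5 and its oxygen alone, and C5 bears its hydrogen and C8.

B3LYP-D3(BJ)/def2-SVP for energies, geometries and harmonic frequencies alike, an ideal gas at 298.15 K and 1 atm; in this class one molecule passes through the saddle point, and barriers count from the reactant at its lowest located minimum. Added here are the changes in zero-point energy and thermal enthalpy and the entropy term, which is minus the temperature times the change in entropy. The barrier goes from 44.8 kcal/mol in electronic energy to 39.3 kcal/mol in free energy: by -5.5 kcal/mol. One molecule keeps its translation and nearly all its rotation: the entropy term alone comes to -2.4 kcal/mol. Over 104 counted reactions of the class: a median of -4.9 kcal/mol, -5.6 kcal/mol to -3.6 kcal/mol for four in five; here it lies inside that range. For a further reaction of the class: its electronic barrier less 4.9 kcal/mol, margin 1.3 kcal/mol: enough in at least four of five counted reactions. Here: 44.8 kcal/mol less 4.9 kcal/mol leaves 39.9 kcal/mol, against 39.3 kcal/mol computed: 0.6 kcal/mol apart, inside the margin. With the geometries unchanged, a better level, ωB97M-V/def2-TZVP, gives this step an electronic barrier of 34.5 kcal/mol.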